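Here is the molecule: `[C:5]([c:1]1[cH:3]cccc1)([N:6]1[CH2:7]C[C@@H](c2ccccc2)N(Cc2cncn2Cc2ccc(cc2)C#N)C[CH2:4]1)=[O:2]`. Start at the nitrile at one end, cross the benzene ring to the methylene on an imidazole nitrogen, then step from the neighbouring imidazole carbon onto a second methylene. That methylene sits on the ring amine of a saturated ring holding two nitrogens, and the carbon beside this amine bears a phenyl group. Across the ring lies N6, flanked by the ring methylenes C4 and C7. N6 carries the benzoyl group, whose carbonyl carbon C5 holds O2 and the phenyl carbon C1. The moving part is C5-N6. The step is a turn around the carbon-nitrogen bond in a tertiary amide. The side of O2 is held by C4 in the form it leaves and by C7 in the form it reaches. The neural network potential OrbMol v2 supplied both geometries and energies.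

The forecast came first, made blind: the forecaster had the kind of step, the drawing and a short note on the start, and no number. The forecaster saw C4 and C7 as ring methylenes differing only in their paths around the ring, and judged that the two ends would lie almost level, the end perhaps a shade above the start if the start was the better relaxed conformer. The remote phenyl and imidazolylmethyl groups were taken to act only through ring puckering and weak contacts. The barrier, in the forecaster's view, came from breaking the overlap between the nitrogen lone pair and the carbonyl. A benzoyl amide seemed easier to turn than a simple alkyl amide, as its aryl ring competed for the carbonyl and already sat twisted against the nitrogen substituents, while the gas phase left the polar planar form without support from any surroundings. Against that, the forecaster weighed the ring tying back C4 and C7, and, mistakenly, the better conjugation open to the aryl ring at the saddle, which in fact makes the turn easier. At the saddle itself, the forecaster pictured C5-N6 losing its partial double-bond character and stretching, with N6 pyramidalised.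

The scale is gas-phase electronic energy, from the first minimum, except where stated. The calculation yields a 13.2 kcal/mol barrier in electronic energy. The path began from one starting conformer. For the barrier in electronic energy the forecast was 15.0 kcal/mol, 1.8 kcal/mol too high. The same climb carries a free energy barrier of 13.1 kcal/mol at 298 K and one atmosphere (low modes after Grimme). The path also holds a barrier of 15.0 kcal/mol in electronic energy for the way back. The second minimum sits 1.8 kcal/mol below the first in electronic energy. In free energy at 298 K the end lies at -1.6 kcal/mol against the start. For the end minus the start in electronic energy the guess stood at 0.4 kcal/mol, 2.2 kcal/mol too high. OrbMol v2 approximates ωB97M-V in def2-TZVPD.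

Now look at the bond itself. C5-N6 goes from 1.37 Å in the form it leaves to 1.44 Å in the transition structure and to 1.37 Å in the form it reaches. For the axis at the transition state the guess, 1.44 Å, equals what was computed. Where do the ring methylenes go? The dihedral angle O2-C5-N6-C4 goes from about 0° in the form it leaves to 63° at the transition state and to about -160° in the form it reaches. At the transition state the torsion O2-C5-N6-C7 comes to -62°; it is about 160° in the form it leaves and about 5° in the form it reaches. At the transition state both groups on N6 lean toward O2, one on each face of the carbonyl plane. The total of the bond angles around N6 moves from 357° through about 335° in the transition structure to 358°. C5-O2 reads 1.21 Å in the transition state, against 1.22 Å in the form it leaves and 1.22 Å in the form it reaches. Keep an eye on the benzoyl ring as well. C5-C1 is 1.50 Å in the form it leaves, 1.49 Å at the transition state and 1.50 Å in the form it reaches. C5-C1 turns as well on the way. The twist about C5-C1 (zero when flat) is about 60° in the form it leaves, about 0° in the transition structure and about 45° in the form it reaches. Just one of the two ways over the top was computed.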